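Which bonds form and which break? `O=[C:12](O)[NH:3][CH:6](O)[OH:1]>>[H]/[N:3]=[CH:6]\O.O=[C:12](O)[OH:1]`. I start on the left. The molecule is an open chain with no ring. At one end sits a carboxylic acid group, and its carbon is C12. C12 is bonded to the nitrogen N3, which carries one hydrogen. N3 is bonded to C6. C6 carries one hydrogen and two hydroxyl groups, and O1 is the oxygen of one of them. Now the right side. O1 stands on C12 there. I commit: C12-O1 forms. C6-O1 breaks. N3-C12 breaks. That is one new bond and two broken ones. One bond changes its order as drawn: C6-N3 rises to a double bond. The whole hydroxyl group travels. O1 keeps its hydrogen, and N3 keeps its own. I trace C12, N3, C6, O1 and come back to C12. At the transition state the reacting atoms form a ring of four atoms.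

What is there at the end? `O=[C:12](O)[OH:1]` is carbonic acid: C12 with one doubly bonded oxygen and two hydroxyl groups, O1 among them. `[H]/[N:3]=[CH:6]\O` is the imine fragment: N3 doubly bonded to C6, with C6 still holding its hydrogen and its other hydroxyl group.

And what changes in the other case? `C[C:13]1=[CH:2][CH2:11][CH:4]=[N:9]1>>C[C:13](=[N+:9]=[CH-:4])[CH:2]=[CH2:11]`. The starting molecule is a ring of five atoms, four carbons and one nitrogen. I walk round it: C13, C2, C11, C4, N9, back to C13. C13 carries a methyl group and is doubly bonded to C2. C11 is a methylene carbon between C2 and C4. C4 carries one hydrogen and is doubly bonded to N9. On the right the ring is gone. C11-C4 breaks. That is the one broken bond, and I find no new bond anywhere. The double bonds shift. C11-C2 rises to a double bond. C13-C2 drops to a single bond. C13-N9 rises to a double bond. The product is an open chain. N9 sits between two double bonds and carries a formal positive charge. C4 is the chain end, with one hydrogen and a formal negative charge. At the other end C2 and C11 make a vinyl group. The methyl group stays on C13.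

Now side by side, from the drawings alone. Both start from a single neutral molecule. Both have one nitrogen, and in both a carbon-nitrogen single bond becomes a double bond. In both, every hydrogen stays on the atom that held it. The differences are many. The first reaction starts from an open chain with four oxygens, the second reaction from a ring with none. The first reaction hands a hydroxyl group from one carbon to another. The second reaction moves no group at all; it opens a ring and shifts double bonds. The first reaction breaks a carbon-nitrogen bond and a carbon-oxygen bond, the second reaction a carbon-carbon bond. The first reaction ends with neutral atoms throughout. The second reaction ends with formal charges drawn on two neighbouring atoms.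

On the count of molecules and on hydrogen, the first reaction turns one molecule into two, the second reaction one into one; in neither is a hydrogen among the atoms whose bonds form or break.

How high is each barrier, and what does each kind of energy make of it? I fix the convention, then read the numbers.

The level is ωB97M-V/def2-TZVP on geometries from B3LYP-D3(BJ)/def2-SVP in the gas phase throughout; each barrier is counted from the minimum at the reactant end of the path. Temperature 298.15 K; zero-point and thermal terms from the frequencies at B3LYP-D3(BJ)/def2-SVP. The barrier of the first reaction, kind by kind, in kcal/mol: 62.4 (electronic energy), 60.4 (with zero-point energy), 60.0 (enthalpy), 61.3 (free energy, harmonic, 1 atm), 61.0 (free energy, low modes after Grimme, 1 M). The second reaction's barrier in kcal/mol: electronic energy 61.8; with zero-point energy 59.2; enthalpy 59.4; free energy (harmonic, 1 atm) 58.8; free energy (low modes after Grimme, 1 M) 58.9.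

I take the steps in order. What does zero-point energy do to each? In the calculation, zero-point energy shifts the second reaction's barrier by -2.6 kcal/mol and the first reaction's by -2.0 kcal/mol; 0.6 kcal/mol lies between the two steps, and the lower one is the second reaction's.

What does the step from enthalpy to free energy do? Here from enthalpy to free energy (harmonic, 1 atm) the first reaction's barrier shifts by +1.3 kcal/mol and the second reaction's by -0.6 kcal/mol; 1.9 kcal/mol lies between the two steps, and the higher one is the first reaction's.

Then the standard state. A move of the standard state from 1 atm to 1 M changes neither free-energy barrier: one species goes in and one saddle point comes out in each reaction.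

Where do the two zero-point steps sit among other computed reactions of their own kind? In a wide set, among the 1,588 computed reactions in which one molecule ends as more the zero-point step has a median of -4.2 kcal/mol and its first and last tenth at -6.1 kcal/mol and -2.3 kcal/mol: the first reaction's, -2.0 kcal/mol, lies above the last. Next to it, among the 5,363 computed reactions in which one molecule stays one the zero-point step has a median of -2.2 kcal/mol and its first and last tenth at -3.9 kcal/mol and -0.9 kcal/mol: the second reaction's, -2.6 kcal/mol, lies between these two tenths.

Which barrier stands where at the two ends of the ladder? The calculation finds that in electronic energy the two barriers lie within 1.0 kcal/mol of each other; in free energy (low modes after Grimme, 1 M) the first reaction's is the higher by 2.1 kcal/mol.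

Against the run of pairs of this kind, of which 66 in 100 show it, the reaction whose molecule ends as more does not have the lower zero-point step.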